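Begin with what the drawing shows, and ask what it can settle: `FC(F)(F)[C:5]([CH:8]=[CH2:1])=[CH2:9].CN(C)C(=O)C[CH:2]=[O:3]>>CN(C)C(=O)C[C@@H:2]1[CH2:9][C:5](C(F)(F)F)=[CH:8][CH2:1][O:3]1`. In the diene, C5 carries the trifluoromethyl group and stands between the methylene end C9 and C8, and C1 is the other methylene end. In the aldehyde, C2 is the carbonyl carbon bonded to O3, and one methylene group links C2 to the dimethylamide group. Two bonds must form, C9-C2 and C1-O3, and the product holds a ring of six atoms. In that ring C5-C8 rises to a double bond, while C2-O3 drops to a single bond. As drawn, from left to right, this step is a hetero-Diels-Alder reaction of a diene with a heterodienophile.

The drawing names no energy. How high is the barrier, and high above what? Which kind of energy does a quoted number belong to? Does the count begin at the separated molecules or at a complex of the two? A height needs a convention: what follows is electronic energy at ωB97M-V/def2-TZVP on geometries from B3LYP-D3(BJ)/def2-SVP in the gas phase, with each barrier counted from the separated molecules, wherever nothing else is named. On that convention the saddle point carries a 26.3 kcal/mol barrier at ωB97M-V/def2-TZVP//B3LYP-D3(BJ)/def2-SVP in the gas phase, in electronic energy, above the separated molecules.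

Is that the number to trust for every purpose? Zero-point energy comes in next, and the calculation reports a 28.1 kcal/mol barrier at ωB97M-V/def2-TZVP//B3LYP-D3(BJ)/def2-SVP in the gas phase, in electronic energy with zero-point energy, above the separated molecules. Enthalpy is the next kind, with a 27.3 kcal/mol barrier at ωB97M-V/def2-TZVP//B3LYP-D3(BJ)/def2-SVP in the gas phase, in enthalpy, above the separated molecules.

The activation quantity that enters a rate expression is a difference between the transition state and its starting species at a given temperature, with the motions of the molecules counted in. What does this saddle point show on that count? The step has a 40.6 kcal/mol barrier at ωB97M-V/def2-TZVP//B3LYP-D3(BJ)/def2-SVP in the gas phase, in free energy (harmonic, 1 atm), above the separated molecules. Is that one settled value? A second treatment of the low modes brings a 42.2 kcal/mol barrier at ωB97M-V/def2-TZVP//B3LYP-D3(BJ)/def2-SVP in the gas phase, in free energy (low modes after Grimme, 1 atm), above the separated molecules. And what of the standard state? The harmonic treatment then gives a 38.7 kcal/mol barrier at ωB97M-V/def2-TZVP//B3LYP-D3(BJ)/def2-SVP in the gas phase, in free energy (harmonic, 1 M), above the separated molecules. The treatment of low modes gives a 40.3 kcal/mol barrier at ωB97M-V/def2-TZVP//B3LYP-D3(BJ)/def2-SVP in the gas phase, in free energy (low modes after Grimme, 1 M), above the separated molecules.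

One question remains open: from where is the barrier counted? Every number so far starts at the separated molecules. The two partners can also meet in a complex, and that minimum at the reactant end of the path is a starting point of its own. Counted from it, the saddle point has a 29.7 kcal/mol barrier at ωB97M-V/def2-TZVP//B3LYP-D3(BJ)/def2-SVP in the gas phase, in electronic energy, above the complex of the two partners. The free-energy counterpart is a 32.7 kcal/mol barrier at ωB97M-V/def2-TZVP//B3LYP-D3(BJ)/def2-SVP in the gas phase, in free energy (low modes after Grimme, 1 M), above the complex of the two partners. How far apart do the two zeros lie? Counted from the complex of the two partners the barrier in electronic energy at B3LYP-D3(BJ)/def2-SVP in the gas phase is 5.2 kcal/mol higher than counted from the separated molecules. One caution: in a basis of this size each partner borrows the other's basis functions once the two are close, which lowers the complex and the transition state by a few kcal/mol against the separated molecules (basis-set superposition).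

Where does the step lead? The path ends with a -28.7 kcal/mol reaction energy at ωB97M-V/def2-TZVP//B3LYP-D3(BJ)/def2-SVP in the gas phase, in electronic energy, between the minima at the two ends of the path. The same two minima have a -26.4 kcal/mol reaction energy at B3LYP-D3(BJ)/def2-SVP in the gas phase, in electronic energy, between the minima at the two ends of the path. This step's numbers are for its exo transition state.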